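Two new bonds have to be made in `Fc1cccc([N:2]=[N+:4]=[N-:6])c1.CC(=O)N[C:1](C)=[CH2:5]>>CC(=O)N[C@:1]1(C)[N:6]=[N:4][N:2](c2cccc(F)c2)[CH2:5]1`: N2-C5 and N6-C1. On the left, the azide is a chain of three nitrogens, N2, N4 and N6. N2 is joined to the aromatic ring, which carries the fluorine at the meta position; N4 bears the formal positive charge and N6 the formal negative charge. Its partner is an alkene: C1 carries a methyl group and the nitrogen of the amide group, and C5 is a methylene end. The new bonds link the two outer nitrogens of the chain to the two alkene carbons, N2 to the methylene carbon and N6 to the substituted carbon. C5-C1 drops to a single bond. N2-N4 drops to a single bond. On the right, N4 and N6 are joined by a double bond, the formal charges are gone, and C1, N6, N4, N2 and C5 make up a ring of five atoms. C1 now has four different neighbours, and the aromatic ring stays on N2.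

The step drawn here, read from left to right, is a 1,3-dipolar cycloaddition of an azide to an alkene.

Distances and energies come from the calculated path. Energies are given in electronic energy at B3LYP-D3(BJ)/def2-SVP in the gas phase and a barrier is counted from the complex of the two partners, unless something else is named. Bond orders are Wiberg bond orders in the IAO basis. Two pairs of atoms are the ones to read on this path: N2 with C5, and N6 with C1. For these pairs, 2% into the stretch of the path in which the bonds change, the electronic energy at B3LYP-D3(BJ)/def2-SVP in the gas phase stands at 13.9 kcal/mol above the complex of the two partners; N2-C5 is 2.46 Å long (bond order 0.06), N6-C1 is 2.59 Å long (0.05).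

Where does the transition state lie on this stretch? 41% of the stretch of the path in which the bonds change lies before the transition state. How far have the bond changes come at that point? Judged by how far the bond changes have come at the transition state, 35% on average (under 40% early, over 60% late), the transition state is early; the per cent of the stretch says where it lies on the way, which is another measure.

How high does the transition state stand, and how long are N2-C5 and N6-C1 there? 41% into the stretch of the path in which the bonds change, the electronic energy at B3LYP-D3(BJ)/def2-SVP in the gas phase stands at 23.7 kcal/mol above the complex of the two partners; N2-C5 is 2.11 Å long (bond order 0.35), N6-C1 is 2.18 Å long (0.32). The climb to this saddle point comes out as a 23.7 kcal/mol barrier at B3LYP-D3(BJ)/def2-SVP in the gas phase, in electronic energy, above the complex of the two partners. Beside it stands a 27.3 kcal/mol barrier at ωB97M-V/def2-TZVP//B3LYP-D3(BJ)/def2-SVP in the gas phase, in electronic energy, above the complex of the two partners.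

At 41% of the stretch of the path in which the bonds change, the path is not yet at its end: the energy there lies 42.2 kcal/mol above the minimum at the product end of the path. The calculation assigns the step a -18.5 kcal/mol reaction energy at B3LYP-D3(BJ)/def2-SVP in the gas phase, in electronic energy, between the minima at the two ends of the path.

Do N2-C5 and N6-C1 change together or one after the other? Along the path N2-C5 and N6-C1 change together. N2-C5 reaches half of its change at 52% of the stretch of the path in which the bonds change, and N6-C1 reaches half of its change at 53% of that stretch. The path has a single stage.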